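`C/[N+:3]([O-:5])=[CH:7]/c1ccc(Cl)cc1.FC(F)(F)[C:2]#[CH:8]`

Two bonds have to be made: C7-C8 forms between the carbon end of `C/[N+:3]([O-:5])=[CH:7]/c1ccc(Cl)cc1` and the unsubstituted alkyne carbon of `FC(F)(F)[C:2]#[CH:8]`, and O5-C2 forms between the oxide oxygen and the alkyne carbon that bears the trifluoromethyl group. No bond is drawn as broken. C7-N3 drops to a single bond, and C8-C2 is drawn triple in the alkyne and double in the product `C[N:3]1[O:5][C:2](C(F)(F)F)=[CH:8][C@@H:7]1c1ccc(Cl)cc1`. The atoms C7, N3, O5, C2 and C8 lie in one ring of five atoms at the transition state, and the same atoms make up the new heterocycle of the product, with the chlorophenyl group on C7 and the methyl group on N3.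

The structures tell which bonds change; they leave the height of the saddle point open. How high is it, and above what? Which starting point is meant when two molecules meet, the two molecules apart or the complex that they form on the way in? And what do other levels of theory give for the very same geometries?

An energy needs its convention stated: the level is ωB97M-V/def2-TZVP//B3LYP-D3(BJ)/def2-SVP in the gas phase and the energies are given in electronic energy, unless something else is named; a barrier is counted from the separated molecules. Under that convention the calculation finds a barrier in electronic energy above the separated molecules at ωB97M-V/def2-TZVP//B3LYP-D3(BJ)/def2-SVP in the gas phase that comes to 10.9 kcal/mol.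

The starting point of the count comes next. The two partners form a complex ahead of the saddle point, and this complex is a zero of its own. For the same saddle point the computed result is then a barrier in electronic energy above the complex of the two partners at ωB97M-V/def2-TZVP//B3LYP-D3(BJ)/def2-SVP in the gas phase that comes to 15.7 kcal/mol.

The level of theory is the other variable. With nothing reoptimised, keeping the structures of the saddle point and of the minima on both sides as B3LYP-D3(BJ)/def2-SVP gave them, the barrier in electronic energy above the separated molecules in the gas phase is 7.0 kcal/mol at B3LYP-D3(BJ)/def2-SVP, 12.5 kcal/mol at M06-2X/def2-TZVP, 5.4 kcal/mol at PBE0-D3(BJ)/def2-SVP, 14.3 kcal/mol at ωB97X-D/def2-TZVP and 10.9 kcal/mol at ωB97M-V/def2-TZVP. Each of these values can be set against the level of the geometry itself. For the one functional, in electronic energy in the gas phase, the change from B3LYP-D3(BJ)/def2-SVP to M06-2X/def2-TZVP//B3LYP-D3(BJ)/def2-SVP raises the barrier, counted from the separated molecules, by 5.6 kcal/mol. With the small basis kept, in electronic energy in the gas phase, the change from B3LYP-D3(BJ)/def2-SVP to PBE0-D3(BJ)/def2-SVP//B3LYP-D3(BJ)/def2-SVP lowers the barrier, counted from the separated molecules, by 1.6 kcal/mol. As for the remaining comparison, in electronic energy in the gas phase, the change from B3LYP-D3(BJ)/def2-SVP to ωB97X-D/def2-TZVP//B3LYP-D3(BJ)/def2-SVP raises the barrier, counted from the separated molecules, by 7.3 kcal/mol.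

The distance between the two zeros is also available at the geometry's own level: counted from the complex of the two partners the barrier in electronic energy at B3LYP-D3(BJ)/def2-SVP in the gas phase is 7.2 kcal/mol higher than counted from the separated molecules. Keep basis-set superposition in mind: with a double-zeta basis, partners that sit close use each other's basis functions, so the complex and the saddle point both come out a few kcal/mol too low relative to the separated molecules.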